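`[CH2:4]=[S+:3][O-:8].COC(=O)C[C:7]#[CH:2]`

The methylene end C4 of the sulfine `[CH2:4]=[S+:3][O-:8]` carries two hydrogens and is joined to S3, which bears O8; S3 has a formal positive charge and O8 a formal negative charge. The alkyne `COC(=O)C[C:7]#[CH:2]` ends in C2, which carries one hydrogen, and its other triple-bonded carbon, C7, bears a methylene group that leads to the methyl ester group. The reaction as drawn is `[CH2:4]=[S+:3][O-:8].COC(=O)C[C:7]#[CH:2]>>COC(=O)C[C:7]1=[CH:2][CH2:4][S:3][O:8]1`. As drawn, from left to right, this step is a 1,3-dipolar cycloaddition of a sulfine (a thiocarbonyl oxide) to an alkyne. Two bonds form: C4-C2 joins the methylene end of the sulfine to the hydrogen-bearing alkyne carbon, and O8-C7 joins the oxygen to the carbon with the ester side chain. Each of the two alkyne carbons thus takes up one new bond, and C4 and O8, the two ends of the three-atom chain of the sulfine, are the partners. C4-S3 drops to a single bond, C2-C7 is drawn triple on the left and double on the right, and S3-O8 is drawn single on both sides. The formal charges on S3 and O8 are gone from the product `COC(=O)C[C:7]1=[CH:2][CH2:4][S:3][O:8]1`, which holds a five-membered ring of C7, C2, C4, S3 and O8. The ester group stands outside this ring, on the methylene group attached to C7.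

The setting, unless another is named: electronic energy, B3LYP-D3(BJ)/def2-SVP, the gas phase, with a barrier measured from the complex of the two partners. Bond orders are Wiberg bond orders in the IAO basis. The atoms to watch along the path are the pairs C4 and C2, and O8 and C7. 3% of the way along the stretch of the path in which the bonds change, the electronic energy at B3LYP-D3(BJ)/def2-SVP in the gas phase lies 11.9 kcal/mol above the complex of the two partners; C4-C2 measures 2.56 Å (bond order 0.07), O8-C7 measures 2.59 Å (0.05). Where on the stretch in which the bonds change does the transition state lie? 32% of the stretch of the path in which the bonds change lies before the transition state. The two forming bonds have made 30% of their change in bond order at the transition state, on average: by that measure (under 40% early, over 60% late) it is early; where it lies on the way, in per cent of the stretch, is another measure. How high does it stand? The transition state carries a barrier of 20.6 kcal/mol in electronic energy above the complex of the two partners at B3LYP-D3(BJ)/def2-SVP in the gas phase. Beside it stands a barrier of 27.4 kcal/mol in electronic energy above the complex of the two partners at ωB97M-V/def2-TZVP//B3LYP-D3(BJ)/def2-SVP in the gas phase. Which of the two new bonds has come further at that point? At the transition state, C4-C2 is further along than O8-C7. Do C4-C2 and O8-C7 change together or one after the other? Along the path O8-C7 lags behind C4-C2. C4-C2 reaches half of its change at 38% of the stretch of the path in which the bonds change, and O8-C7 reaches half of its change at 58% of that stretch. Along the path the bonds change in one stage.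

The next point to read concerns the same two pairs, C4 with C2 and O8 with C7. 51% of the way along the stretch of the path in which the bonds change, the electronic energy at B3LYP-D3(BJ)/def2-SVP in the gas phase lies 12.5 kcal/mol above the complex of the two partners; C4-C2 measures 1.82 Å (bond order 0.74), O8-C7 measures 2.18 Å (0.45). From the point at 51% of that stretch the energy has 68.4 kcal/mol yet to fall to the minimum at the product end of the path. The calculation gives a reaction energy of -55.9 kcal/mol in electronic energy between the minima at the two ends of the path at B3LYP-D3(BJ)/def2-SVP in the gas phase. The def2-SVP basis is too small for the bonds of oxidised sulfur. This step's reaction energy is better taken from ωB97M-V/def2-TZVP, which on the same geometries gives -46.5 kcal/mol.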